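The bonds to be made and broken are read from the drawn reaction, `[CH3:6][OH:1].C/[N:5]=[CH:8]/CCc1ccccc1>>[CH2:6]=[O:1].C[NH:5][CH2:8]CCc1ccccc1`. The step drawn here, read from left to right, is an uncatalysed transfer of two hydrogens from an alcohol to an imine. H6-C8 and H1-N5 are the new bonds on the product side; H6-C6 and O1-H1 are gone from it. On the left stand methanol and an imine. In methanol, C6 carries H6 and two further hydrogens and is joined to O1, which carries H1. In the imine, N5 is double-bonded to C8 and carries a methyl group; C8 carries one hydrogen and a two-carbon chain that ends in a phenyl ring. H6 leaves C6 and passes to C8, and H1 leaves O1 and passes to N5. On the right stand formaldehyde and an amine. In formaldehyde, C6 bears two hydrogens, and C6-O1 rises to a double bond. In the amine, C8-N5 drops to a single bond; N5 carries the methyl group, the former H1 and C8, and C8 bears two hydrogens, the former H6 among them, beside the chain, which with C8 makes a three-carbon link from N5 to the phenyl ring. Both levels are run on one set of geometries, from B3LYP-D3(BJ)/def2-SVP; all energies are electronic energies in the gas phase; a reaction energy is the difference between the separate, relaxed molecules of the two sides. For this step the calculation gives a reaction energy of -0.9 kcal/mol at B3LYP-D3(BJ)/def2-SVP and of 2.0 kcal/mol at B3LYP-D3(BJ)/def2-TZVP; the shift is +2.9 kcal/mol; the reaction energy's sign turns between the two levels. Within the class, over 168 counted steps, the shift has its median at +2.1 kcal/mol; +1.2 kcal/mol to +3.2 kcal/mol holds eight of ten; this step, one of those counted, lies inside that span. For a further step of this class, the reaction energy at B3LYP-D3(BJ)/def2-TZVP is estimated as the one at B3LYP-D3(BJ)/def2-SVP plus 2.1 kcal/mol; the margin is 1.1 kcal/mol (how far the span above reaches from its median); what the margin covers is the shift's spread among the counted steps, not the error of either level. Worked on this step, -0.9 kcal/mol plus 2.1 kcal/mol makes 1.2 kcal/mol; at B3LYP-D3(BJ)/def2-TZVP the calculation gives 2.0 kcal/mol, 0.8 kcal/mol away, inside the margin.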